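What is the barrier of this step, and is there just one number for it?

Good question, so let us take it slowly and begin with the drawing: `[CH2:7]=[N+:9]=[N-:1].c1coc(C[C:5]#[CH:3])n1>>c1coc(C[C:5]2=[CH:3][N:1]=[N:9][CH2:7]2)n1`. On the left, C7 is a methylene carbon bonded to N9, and N9 is bonded to the terminal N1. On the alkyne, C3 carries a hydrogen, while C5 carries a methylene group, and that methylene group is bonded to an oxazole ring. Two bonds form, C7-C5 and N1-C3, and they close a ring of five atoms in the product. C7-N9 drops to a single bond, and the triple bond C5-C3 becomes a double bond.

As drawn, from left to right, this step is a 1,3-dipolar cycloaddition of a diazo compound to an alkyne.

Before any calculation, what might one say from the structures alone? The forecaster reasoned that the methylene group cuts the oxazole ring off from the triple bond. The ring's electronic influence should be small, and the substituent should act as a weakly donating alkyl group. The forecaster thought that such an alkyne would react less readily than an electron-poor alkyne. It expected a barrier a bit above that of acetylene itself. The step should also run downhill, since pi bonds of the alkyne and the dipole would become two sigma bonds.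

Now we need a convention for the energies. Here the level is ωB97M-V/def2-TZVP//B3LYP-D3(BJ)/def2-SVP in the gas phase, energies are told in electronic energy and a barrier is measured from the separated molecules, save where something else is named. On that footing the step has a 16.0 kcal/mol barrier at ωB97M-V/def2-TZVP//B3LYP-D3(BJ)/def2-SVP in the gas phase, in electronic energy, above the separated molecules. The blind forecast of 16.0 kcal/mol for the barrier in electronic energy above the separated molecules at ωB97M-V/def2-TZVP//B3LYP-D3(BJ)/def2-SVP in the gas phase is exactly the calculated value and counts as a hit.

That is one number, so let us change the kind of energy one term at a time. Zero-point energy is the vibrational energy that a molecule keeps even in its lowest vibrational state. With that term the step has a 17.8 kcal/mol barrier at ωB97M-V/def2-TZVP//B3LYP-D3(BJ)/def2-SVP in the gas phase, in electronic energy with zero-point energy, above the separated molecules. Enthalpy comes next, with a 16.9 kcal/mol barrier at ωB97M-V/def2-TZVP//B3LYP-D3(BJ)/def2-SVP in the gas phase, in enthalpy, above the separated molecules. Free energy is the next kind, and the harmonic treatment gives a 29.0 kcal/mol barrier at ωB97M-V/def2-TZVP//B3LYP-D3(BJ)/def2-SVP in the gas phase, in free energy (harmonic, 1 atm), above the separated molecules. Turning to the low modes, the step shows a 29.5 kcal/mol barrier at ωB97M-V/def2-TZVP//B3LYP-D3(BJ)/def2-SVP in the gas phase, in free energy (low modes after Grimme, 1 atm), above the separated molecules. Changing the standard state as well leaves us with a 27.7 kcal/mol barrier at ωB97M-V/def2-TZVP//B3LYP-D3(BJ)/def2-SVP in the gas phase, in free energy (low modes after Grimme, 1 M), above the separated molecules.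

Now ask from where the count starts. Every number so far stood above the separated molecules. The two partners can also sit together in a complex at the reactant end of the path, and that minimum is a second zero. Counted from there, the step has a 20.0 kcal/mol barrier at ωB97M-V/def2-TZVP//B3LYP-D3(BJ)/def2-SVP in the gas phase, in electronic energy, above the complex of the two partners. The free energy with its low modes treated the same way gives a 22.2 kcal/mol barrier at ωB97M-V/def2-TZVP//B3LYP-D3(BJ)/def2-SVP in the gas phase, in free energy (low modes after Grimme, 1 atm), above the complex of the two partners.

How far apart do the two zeros lie? Counted from the complex of the two partners the barrier in electronic energy at B3LYP-D3(BJ)/def2-SVP in the gas phase is 6.4 kcal/mol higher than counted from the separated molecules. One caution: in a basis of this size each partner borrows the other's basis functions once the two are close, which lowers the complex and the transition state by a few kcal/mol against the separated molecules (basis-set superposition).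

Last of all, where does the step lead? The path carries a -53.9 kcal/mol reaction energy at ωB97M-V/def2-TZVP//B3LYP-D3(BJ)/def2-SVP in the gas phase, in electronic energy, between the minima at the two ends of the path. The same minima show a -50.3 kcal/mol reaction energy at B3LYP-D3(BJ)/def2-SVP in the gas phase, in electronic energy, between the minima at the two ends of the path. The step also has a -57.9 kcal/mol reaction energy at ωB97M-V/def2-TZVP//B3LYP-D3(BJ)/def2-SVP in the gas phase, in electronic energy, between the separate, relaxed molecules of the two sides. The blind forecast of -52.0 kcal/mol for the reaction energy in electronic energy between the separate, relaxed molecules of the two sides at ωB97M-V/def2-TZVP//B3LYP-D3(BJ)/def2-SVP in the gas phase lies 5.9 kcal/mol over the calculated value.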